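`C[C:5](/C(N)=C\O)=[O:4].[CH4:1]`

What can be read off the drawings before any number is asked for? In both reactions methane `[CH4:1]` adds across a carbonyl group. C5-C1 forms, O4-H1 forms, C1-H1 breaks, and the reacting atoms make a ring of four atoms at the transition state. The first reaction is `C[C:5](/C(N)=C\O)=[O:4].[CH4:1]>>C[C:5](/C(N)=C\O)([OH:4])[CH3:1]` and the second is `CC(=O)N(O)[C:5](C)=[O:4].[CH4:1]>>CC(=O)N(O)[C:5](C)([OH:4])[CH3:1]`. The one change sits directly on C5, an atom that receives a new bond: in `CC(=O)/C(N)=C\O` it bears the 1-amino-2-hydroxyvinyl group, in `CC(=O)N(O)C(C)=O` the acetyl(hydroxy)amino group.

The forecaster reasoned that the methyl carbon would act as a nucleophile toward the carbonyl carbon. It reasoned that donation from nitrogen and oxygen through the double bond should stabilise the carbonyl of the vinyl member and should be given up on the way to the tetrahedral carbon, but it was mistaken about the nitrogen, which sits on the α carbon: only the hydroxy oxygen can donate to the carbonyl that way. The forecaster thought that the nitrogen of the other member, shared with a second carbonyl and bearing a hydroxy group, would donate weakly. The forecaster expected the acetyl(hydroxy)amino member to have the lower barrier by a clear gap.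

A convention is needed before any energy: unless something else is named, an energy here is an electronic energy at ωB97M-V/def2-TZVP on geometries from B3LYP-D3(BJ)/def2-SVP in the gas phase, and a barrier is counted from the complex of the two partners. On the order of the two barriers, the blind forecast that the acetyl(hydroxy)amino member would have the lower barrier does not hold: the barrier in electronic energy above the complex of the two partners at ωB97M-V/def2-TZVP//B3LYP-D3(BJ)/def2-SVP in the gas phase for the 1-amino-2-hydroxyvinyl member, 81.5 kcal/mol, is lower than that for the acetyl(hydroxy)amino member, 83.9 kcal/mol. As for the size of the difference, the blind forecast of 6.0 kcal/mol for the gap by which the acetyl(hydroxy)amino member would lie below the other, both barriers taken in electronic energy above the complex of the two partners at ωB97M-V/def2-TZVP//B3LYP-D3(BJ)/def2-SVP in the gas phase, came out 8.4 kcal/mol too large. Stated from one member to the other, the barrier in electronic energy above the complex of the two partners at ωB97M-V/def2-TZVP//B3LYP-D3(BJ)/def2-SVP in the gas phase of the acetyl(hydroxy)amino member lies 2.4 kcal/mol above that of the 1-amino-2-hydroxyvinyl member.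

What has to be known next is how each transition state looks. One definition comes in here: by bond order is meant the Wiberg bond order in the IAO basis, at B3LYP-D3(BJ)/def2-SVP. The changed group stands on C5. The bond to ask about is C5-C1, where the share of its change in bond order that C5-C1 has made at the transition state of the acetyl(hydroxy)amino member, 34%, is smaller than that at the transition state of the 1-amino-2-hydroxyvinyl member, 44%. Next comes the hydrogen's new partner: the share of its change in bond order that O4-H1 has made at the transition state of the acetyl(hydroxy)amino member, 44%, is larger than that at the transition state of the 1-amino-2-hydroxyvinyl member, 31%. For the bond that methane gives up, the share of its change in bond order that C1-H1 has made at the transition state of the 1-amino-2-hydroxyvinyl member, 70%, and that at the transition state of the acetyl(hydroxy)amino member, 69%, are about the same. Within each member, at the transition state of the 1-amino-2-hydroxyvinyl member, C5-C1 is less advanced than C1-H1, and at the transition state of the acetyl(hydroxy)amino member, C5-C1 is less advanced than C1-H1. On the position along the path, the transition state is central in both members.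

How long are the two bonds to hydrogen? In the optimised structures O4-H1 at the transition state of the acetyl(hydroxy)amino member, 1.22 Å, is shorter than that bond at the transition state of the 1-amino-2-hydroxyvinyl member, 1.31 Å, and C1-H1 at the transition state of the acetyl(hydroxy)amino member, 1.50 Å, is longer than that bond at the transition state of the 1-amino-2-hydroxyvinyl member, 1.38 Å. Where does each step end? The calculation finds that the reaction energy in electronic energy between the minima at the two ends of the path at ωB97M-V/def2-TZVP//B3LYP-D3(BJ)/def2-SVP in the gas phase for the acetyl(hydroxy)amino member, 4.4 kcal/mol, is higher than that for the 1-amino-2-hydroxyvinyl member, -2.4 kcal/mol.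

And the C5-C1 distance at the transition state beside the barrier?

In this pair the lower barrier in electronic energy above the complex of the two partners at ωB97M-V/def2-TZVP//B3LYP-D3(BJ)/def2-SVP in the gas phase goes with the shorter C5-C1 distance at the transition state.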